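Which bonds must you make, and which must you break, in `O=C[C:8]([CH:6]=[CH2:4])=[CH2:7].c1ccc([CH:5]=[S:3])cc1>>O=C[C:8]1=[CH:6][CH2:4][S:3][C@@H:5](c2ccccc2)[CH2:7]1`? The step drawn here, read from left to right, is a hetero-Diels-Alder reaction of a diene with a thiocarbonyl compound. You make two bonds, C7-C5 and C4-S3, and you break none. What are the partners? The diene `[CH2:4]=[CH:6][C:8](=[CH2:7])C=O` runs C7, C8, C6, C4: C7 and C4 are its methylene ends, C6 carries one hydrogen, and C8 carries the formyl group. The partner `[S:3]=[CH:5]c1ccccc1` is thiobenzaldehyde, whose carbon C5 carries a phenyl group and one hydrogen and is double-bonded to the sulfur S3. What happens to the double bonds? C7-C8 drops to a single bond, C6-C4 drops to a single bond, and C5-S3 drops to a single bond, while C8-C6 rises to a double bond. What is new in the product `O=C[C:8]1=[CH:6][CH2:4][S:3][C@@H:5](c2ccccc2)[CH2:7]1`? It has a ring of six atoms, closed by the two new bonds. C5 is now a stereocentre that bears the phenyl group, one hydrogen, S3 and C7. The geometries come from B3LYP-D3(BJ)/def2-SVP; the barriers, electronic energies in the gas phase, count from the separated molecules. The path computed for this step runs through the exo saddle point. +2.3 kcal/mol: by so much this step's barrier moves from B3LYP-D3(BJ)/def2-SVP, 2.7 kcal/mol, to B3LYP-D3(BJ)/def2-TZVP, 5.0 kcal/mol. Computed alike, 148 steps of its class show a median move of +3.6 kcal/mol; eight of ten of those steps lie between +2.6 kcal/mol and +4.5 kcal/mol: this step lies under the lower end of that span. What to allow for on a next step of this class computed alike: 1.0 kcal/mol around the barrier at B3LYP-D3(BJ)/def2-SVP with the class's median added, as in eight of ten or more of these steps. Left as they are, this step's two barriers are 2.3 kcal/mol apart; with the median added the sum reads 6.3 kcal/mol and misses by 1.3 kcal/mol: outside the allowance. None of the 148 steps counted is this step.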